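Bonds to make and break in `O=[C:6]=[C:7](Cl)Cl.C[Si](C)(C)OC[C:5]#[CH:9]>>C[Si](C)(C)OC[C:5]1=[CH:9][C:7](Cl)(Cl)[C:6]1=O`: C7-C9 and C6-C5 form, and no bond breaks outright.

The step drawn here, read from left to right, is a [2+2] cycloaddition of a ketene with an alkyne to a cyclobutenone.

The ketene is dichloroketene: C6 is its central carbon, double-bonded to oxygen on one side and to C7 on the other, and C7 carries two chlorines. The alkyne is the trimethylsilyl ether of propargyl alcohol, with the triple bond between C5 and C9. C9 is the terminal carbon and bears one hydrogen; C5 bears the methylene group carrying the silyl ether oxygen. C7-C9 joins the chlorine-bearing carbon to the terminal alkyne carbon, and C6-C5 joins the central ketene carbon to the internal alkyne carbon. C7-C6 drops to a single bond, and C5-C9 drops to a double bond. New in the product is a four-membered ring: C6 is now a ketone carbon bonded to both C5 and C7, and C7 is a saturated carbon bonded to both C6 and C9.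

Electronic energies in the gas phase, barriers from the separated molecules; both levels on geometries from B3LYP-D3(BJ)/def2-SVP.

At B3LYP/def2-SVP this step's barrier is 17.6 kcal/mol, at B3LYP-D3(BJ)/def2-SVP 8.3 kcal/mol: a move by -9.3 kcal/mol.

The moves of 102 steps computed alike in its class have the median -6.8 kcal/mol; eight of ten moves range from -9.3 kcal/mol to -4.7 kcal/mol: this step lies at the lower edge of that span.

Take what B3LYP/def2-SVP gives for the barrier of a next step computed alike, add the class's median, and the result estimates the B3LYP-D3(BJ)/def2-SVP barrier within an allowance of 2.5 kcal/mol: in the class itself that held for eight of ten or more of the steps.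

The bare distance between this step's two barriers is 9.3 kcal/mol; the sum with the median, 10.8 kcal/mol, is 2.5 kcal/mol off, within the allowance.

This step is not among the 102 steps counted.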